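Question: which bonds change when these two molecules react, and how is the barrier of the step to be read? The ring of atoms in which the bonds change is to be read from the reaction as drawn: `[CH2:1]=[N+:8]=[N-:7].CCN(C)[C:3]#[N:5]>>CCN(C)[C:3]1=[N:5][N:7]=[N:8][CH2:1]1`. The step drawn here, read from left to right, is a 1,3-dipolar cycloaddition of a diazo compound to a nitrile.

The diazo compound is diazomethane. Its carbon C1 bears two hydrogens and a double bond to N8; N8 carries the formal positive charge and a double bond to the terminal N7, which carries the formal negative charge. The nitrile is a cyanamide: its carbon C3 has a triple bond to the terminal N5 and a single bond to an amino nitrogen, and that amino nitrogen bears one ethyl group and one methyl group. The amino nitrogen carries no label, and its bond to C3 is drawn the same on both sides of the arrow. At the saddle point the reacting atoms C1, N8, N7, N5 and C3 form a ring of five atoms. Two bonds form. C1-C3 is a new bond between the two carbons, and N7-N5 is a new bond between the two terminal nitrogens. N8 stands between C1 and N7 and gains no new partner. C1-N8 drops to a single bond. C3-N5 drops to a double bond. The drawing shows a double bond between N7 and N8 on both sides of the arrow. No bond breaks as drawn, and every atom of both molecules stands in the product. The product holds a new ring through C1, C3, N5, N7 and N8, with no formal charge on any atom; C3 now bears the amino group, and C1 is a methylene carbon of the ring.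

In this class two molecules meet at the saddle point; level, geometries and harmonic frequencies: B3LYP-D3(BJ)/def2-SVP; ideal gases, 298.15 K, 1 atm each; barriers count from the separated molecules. From electronic to Gibbs free energy a barrier adds three changes: zero-point energy, thermal enthalpy, and entropy times minus the temperature. 18.1 kcal/mol in electronic energy, 31.6 kcal/mol in free energy: a correction of +13.5 kcal/mol. Two molecules become one unit at the saddle point, so free motion turns into vibration: the entropy term alone comes to +12.7 kcal/mol. Four in five of 47 counted reactions of the class show a correction from +12.7 kcal/mol to +14.6 kcal/mol, median +13.9 kcal/mol; here it lies inside that range. For a further reaction of the class: its electronic barrier plus 13.9 kcal/mol, margin 1.2 kcal/mol: enough in at least four of five counted reactions. Here: 32.0 kcal/mol by the sum, 31.6 kcal/mol by the calculation: 0.4 kcal/mol apart, inside the margin.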